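The two molecules are `Br[c:3]1o[cH:2][cH:1][cH:7]1` and `O=C1C=CC(=O)[CH:6]=[C:9]1F`. In the five-membered ring, C3 carries the bromine and is bonded to the ring oxygen; C2, on the other side of that oxygen, carries a hydrogen. C7 and C1 join them, each with a hydrogen. In the six-membered ring, C9 carries the fluorine and C6 a hydrogen, and each of the two has a carbonyl carbon as its neighbour.

Which bonds must change to reach `O=C1C=CC(=O)[C@@H:6]2[C@@:3]3(Br)O[C@H:2]([CH:1]=[CH:7]3)[C@:9]12F`? C3-C6 forms and C2-C9 forms. C3-C7 drops to a single bond, C1-C2 drops to a single bond, C6-C9 drops to a single bond, and C7-C1 rises to a double bond. The brominated carbon thus ends up bonded to the carbon with the hydrogen, and the fluorinated carbon to C2. The ring oxygen becomes a bridge between C3 and C2.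

What does the saddle point look like? The reacting atoms form a ring of six atoms there, and the approach is endo. Where the geometries come from has to be settled next: the level is B3LYP-D3(BJ)/def2-SVP in the gas phase and the energies are given in electronic energy, unless something else is named; a barrier is counted from the separated molecules. The saddle point and the minima on both sides were optimised there; every other level enters as a single point on those structures.

How high is the barrier at the geometry's own level? The optimisation leads to a 15.9 kcal/mol barrier in electronic energy above the separated molecules at B3LYP-D3(BJ)/def2-SVP in the gas phase.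

What does each of the other three levels make of the same step? One of them yields a 26.4 kcal/mol barrier in electronic energy above the separated molecules at B3LYP/6-31G(d)//B3LYP-D3(BJ)/def2-SVP in the gas phase. The next in line has a 19.6 kcal/mol barrier in electronic energy above the separated molecules at B3LYP-D3(BJ)/def2-TZVP//B3LYP-D3(BJ)/def2-SVP in the gas phase. The remaining one comes to a 21.4 kcal/mol barrier in electronic energy above the separated molecules at ωB97X-D/def2-TZVP//B3LYP-D3(BJ)/def2-SVP in the gas phase.

On which side of zero does the product lie? At the geometry's own level the step has a reaction energy of -5.1 kcal/mol in electronic energy between the separate, relaxed molecules of the two sides at B3LYP-D3(BJ)/def2-SVP in the gas phase. The single points, taken in the same order, begin with a reaction energy of 4.0 kcal/mol in electronic energy between the separate, relaxed molecules of the two sides at B3LYP/6-31G(d)//B3LYP-D3(BJ)/def2-SVP in the gas phase. Then comes a reaction energy of -0.6 kcal/mol in electronic energy between the separate, relaxed molecules of the two sides at B3LYP-D3(BJ)/def2-TZVP//B3LYP-D3(BJ)/def2-SVP in the gas phase. The list closes with a reaction energy of -6.2 kcal/mol in electronic energy between the separate, relaxed molecules of the two sides at ωB97X-D/def2-TZVP//B3LYP-D3(BJ)/def2-SVP in the gas phase.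

How far does each barrier stand from that of the geometry's own level? Going from B3LYP-D3(BJ)/def2-SVP to B3LYP/6-31G(d)//B3LYP-D3(BJ)/def2-SVP, in electronic energy in the gas phase, raises the barrier, counted from the separated molecules, by 10.5 kcal/mol. Going from B3LYP-D3(BJ)/def2-SVP to B3LYP-D3(BJ)/def2-TZVP//B3LYP-D3(BJ)/def2-SVP, in electronic energy in the gas phase, raises the barrier, counted from the separated molecules, by 3.7 kcal/mol. Going from B3LYP-D3(BJ)/def2-SVP to ωB97X-D/def2-TZVP//B3LYP-D3(BJ)/def2-SVP, in electronic energy in the gas phase, raises the barrier, counted from the separated molecules, by 5.5 kcal/mol.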